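`FC(F)(F)c1ccc(/[CH:7]=[CH:1]/[CH2:8][S:9][C:6]#[N:4])cc1`

I start with what is drawn. C7 carries the aryl ring with its trifluoromethyl group. C7 is double-bonded to C1, and C1 is joined to the methylene carbon C8. C8 holds S9, and S9 holds the cyano group, with C6 triple-bonded to N4. Here is the step: `FC(F)(F)c1ccc(/[CH:7]=[CH:1]/[CH2:8][S:9][C:6]#[N:4])cc1>>FC(F)(F)c1ccc([C@H:7]([N:4]=[C:6]=[S:9])[CH:1]=[CH2:8])cc1`. On the right, C7 still carries the aryl ring, and it now also holds N4 and the vinyl group. I read off the changes. N4-C7 forms. S9-C8 breaks. C1-C7 drops to a single bond. C8-C1 rises to a double bond. N4-C6 drops to a double bond, and C6-S9 rises to a double bond. As drawn, from left to right, this step is a [3,3]-sigmatropic rearrangement of an allylic cyanate or thiocyanate to an isocyanate or isothiocyanate. I count the atoms N4, C6, S9, C8, C1 and C7. That makes a ring of six atoms at the transition state.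

Now the forecaster's reasoning, before any number. The forecaster reasoned that sulfur would let go of C8 while nitrogen attached to C7. It reasoned that both changes would share one smooth ascent and descent, so the path should run in one stage. The forecaster argued that the lost conjugation of the styrene-type double bond would cost stability. The forecaster thought the isothiocyanate arrangement would repay that cost, so the transition state should be central. The forecaster thought the lost aryl conjugation would also push the barrier somewhat up. The forecaster argued that S9-C8 would be long and weak, with sulfur a good leaving atom. The forecaster expected S9-C8 to change before N4-C7, with C7 still held in the conjugated alkene.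

I commit to the calculation now. Here the level is B3LYP-D3(BJ)/def2-SVP in the gas phase, energies are told in electronic energy and a barrier is measured from the minimum at the reactant end of the path, save where something else is named. By bond order is meant the Wiberg bond order in the IAO basis, by charge the IAO charge.

I watch N4-C7 and S9-C8: the point at 25% of the stretch of the path in which the bonds change has an electronic energy at B3LYP-D3(BJ)/def2-SVP in the gas phase of 13.6 kcal/mol above the minimum at the reactant end of the path, with 2.53 Å for N4-C7 (bond order 0.08), 2.39 Å for S9-C8 (0.54).

Where does the transition state lie? 53% of the stretch of the path in which the bonds change lies before the transition state. The blind forecast that the transition state would be central holds: the two forming and breaking bonds have made 55% of their change in bond order at the transition state, on average: by that measure (under 40% early, over 60% late) it is central; where it lies on the way, in per cent of the stretch, is another measure.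

Which bond moves ahead, S9-C8 or N4-C7? The blind forecast that S9-C8 would change before N4-C7 along the path holds: along the path N4-C7 lags behind S9-C8. S9-C8 has made half of its change by 31% of the stretch of the path in which the bonds change, and N4-C7 has made half of its change by 63% of that stretch.

The shape of the path: the blind forecast that the path would run in one stage holds: along the path the bonds change in one stage.

How high is the barrier? The calculation gives a 26.9 kcal/mol barrier at ωB97M-V/def2-TZVP//B3LYP-D3(BJ)/def2-SVP in the gas phase, in electronic energy, above the minimum at the reactant end of the path. Beside it stands an 18.4 kcal/mol barrier at B3LYP-D3(BJ)/def2-SVP in the gas phase, in electronic energy, above the minimum at the reactant end of the path. The blind forecast of 27.0 kcal/mol for the barrier in electronic energy above the minimum at the reactant end of the path at B3LYP-D3(BJ)/def2-SVP in the gas phase was 8.6 kcal/mol too high.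

I turn to N4-C7 and S9-C8 once more: the point at 75% of the stretch of the path in which the bonds change has an electronic energy at B3LYP-D3(BJ)/def2-SVP in the gas phase of 10.7 kcal/mol above the minimum at the reactant end of the path, with 1.65 Å for N4-C7 (bond order 0.76), 2.99 Å for S9-C8 (0.05). At 75% of that stretch the path is not yet at its end: the energy there lies 16.7 kcal/mol above the minimum at the product end of the path. The whole step has a -6.0 kcal/mol reaction energy at B3LYP-D3(BJ)/def2-SVP in the gas phase, in electronic energy, between the minima at the two ends of the path.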